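A: How far along is the new bond at the saddle point, and how high is the climb to reach it?

B: Start from the structures. What is the step?

A: Here it is, with the reacting atoms labelled: `CO[C:5]([CH+]/[CH:6]=[CH:7]/F)=[CH2:4]>>CO[C+:5]1C=[CH:6][C@H:7](F)[CH2:4]1`.

A: The step drawn here, read from left to right, is a 4 pi electrocyclic ring closure of a pentadienyl cation.

B: Walk me along the chain. What stands where?

A: C4 is a methylene end, double-bonded to C5. C5 carries the methoxy group. Next to C5 stands the unlabelled carbon with the formal positive charge, and then comes C6, double-bonded to C7. C7 is the other end of the chain and carries the fluorine.

B: Which bonds have to change?

A: C4-C7 forms. C4-C5 drops to a single bond, C6-C7 drops to a single bond, and the bond between the unlabelled central carbon and C6 rises to a double bond. The product is a five-membered ring. Its formal positive charge stands on C5, the carbon with the methoxy group.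

B: So the two ends of the chain meet. Does either of them give up charge on the way to the saddle point?

A: By bond order is meant the Wiberg bond order in the IAO basis, by charge the IAO charge, at B3LYP-D3(BJ)/def2-SVP. The calculation has a charge of -0.26 e on C4 at the reactant end of the path and a charge of -0.28 e on C4 at the transition state. At the fluorine end, the pair is a charge of 0.32 e on C7 at the reactant end of the path and a charge of 0.30 e on C7 at the transition state.

B: Now the saddle point itself. How long is the forming bond there?

A: The optimised structure has C4-C7 at 2.53 Å, and the path ends with C4-C7 at 1.55 Å at the product end of the path.

B: And the bond orders at that point?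

A: They are C4-C7 with a bond order of 0.26 at the transition state, C4-C5 with a bond order of 1.44 and C6-C7 with a bond order of 1.35. C4-C7 stands at 17% of its change in bond order.

B: Where does that place the saddle point between reactant and product?

A: The saddle point is early.

B: Then the second half of my question. How high is it?

A: Barriers are counted from the reactant at its lowest located minimum; unless something else is named they are given in electronic energy, in the gas phase, at PBE0-D3(BJ)/def2-TZVP//B3LYP-D3(BJ)/def2-SVP. For this ring closure the calculation finds a 9.2 kcal/mol barrier in electronic energy above the reactant at its lowest located minimum at PBE0-D3(BJ)/def2-TZVP//B3LYP-D3(BJ)/def2-SVP in the gas phase.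

B: Does a surrounding continuum change that picture?

A: Going from the gas phase to the SMD (solvation model based on density) continuum model of acetonitrile at B3LYP-D3(BJ)/def2-SVP, in electronic energy, lowers the barrier, counted from the reactant at its lowest located minimum, by 1.5 kcal/mol. With the other model, going from the gas phase to a conductor-like polarizable continuum model of acetonitrile at B3LYP-D3(BJ)/def2-SVP, in electronic energy, moves the barrier, counted from the reactant at its lowest located minimum, by 0.9 kcal/mol, which counts as about the same.

B: Last point. Where does the step end?

A: It ends with a reaction energy of -30.4 kcal/mol in electronic energy between the separate, relaxed molecules of the two sides at PBE0-D3(BJ)/def2-TZVP//B3LYP-D3(BJ)/def2-SVP in the gas phase.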